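In `C[C@H:3]([C:5](=O)[CH:1]=[N+:9]=[N-:2])C1CCCC1` the carbonyl carbon C5 stands between two carbons. On one side lies C3, which carries a methyl group, a cyclopentyl ring and a hydrogen; on the other lies C1, which carries a hydrogen and the diazo group made up of N9 and N2. In `C[C@H:3]([CH:1]=[C:5]=O)C1CCCC1` C3 is bonded to C1, C5 keeps its oxygen, and the second product is `[N:9]#[N:2]`. Read from the drawings, the C3-C1 bond forms, the C3-C5 bond breaks and the C1-N9 bond breaks, while C5-C1 rises to a double bond and N9-N2 to a triple bond. As drawn, from left to right, this step is a Wolff rearrangement.

The saddle point of this step and the minima on both sides were optimised at B3LYP-D3(BJ)/def2-SVP in the gas phase; each further level is a single point on those geometries. How high does the saddle point stand above the reactant at each level? How far apart do the numbers lie? What energy separates the two sides of the reaction at each level?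

Barriers are counted from the reactant at its lowest located minimum; unless something else is named they are given in electronic energy, in the gas phase, at B3LYP-D3(BJ)/def2-SVP. The calculation gives a barrier of 42.0 kcal/mol in electronic energy above the reactant at its lowest located minimum at B3LYP-D3(BJ)/def2-SVP in the gas phase. A single point in the same basis set yields a barrier of 42.5 kcal/mol in electronic energy above the reactant at its lowest located minimum at B3LYP/def2-SVP//B3LYP-D3(BJ)/def2-SVP in the gas phase. A second single point in that basis set brings a barrier of 44.0 kcal/mol in electronic energy above the reactant at its lowest located minimum at ωB97X-D/def2-SVP//B3LYP-D3(BJ)/def2-SVP in the gas phase. The other basis set appears in two further single points, and one of them yields a barrier of 41.7 kcal/mol in electronic energy above the reactant at its lowest located minimum at PBE0-D3(BJ)/def2-TZVP//B3LYP-D3(BJ)/def2-SVP in the gas phase. The remaining single point brings a barrier of 33.7 kcal/mol in electronic energy above the reactant at its lowest located minimum at ωB97M-V/def2-TZVP//B3LYP-D3(BJ)/def2-SVP in the gas phase.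

Now the two sides of the reaction. For the optimised structures the calculation finds a reaction energy in electronic energy between the separate, relaxed molecules of the two sides at B3LYP-D3(BJ)/def2-SVP in the gas phase that comes to -21.4 kcal/mol. The single points in the same basis set bring a reaction energy in electronic energy between the separate, relaxed molecules of the two sides at B3LYP/def2-SVP//B3LYP-D3(BJ)/def2-SVP in the gas phase that comes to -24.6 kcal/mol, and then a reaction energy in electronic energy between the separate, relaxed molecules of the two sides at ωB97X-D/def2-SVP//B3LYP-D3(BJ)/def2-SVP in the gas phase that comes to -24.0 kcal/mol. In the other basis set the single points bring a reaction energy in electronic energy between the separate, relaxed molecules of the two sides at PBE0-D3(BJ)/def2-TZVP//B3LYP-D3(BJ)/def2-SVP in the gas phase that comes to -23.1 kcal/mol, and then a reaction energy in electronic energy between the separate, relaxed molecules of the two sides at ωB97M-V/def2-TZVP//B3LYP-D3(BJ)/def2-SVP in the gas phase that comes to -32.4 kcal/mol.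

The barriers can also be read as shifts, level by level, in the same sequence. Within the same basis set, set against B3LYP-D3(BJ)/def2-SVP, B3LYP/def2-SVP//B3LYP-D3(BJ)/def2-SVP moves the barrier, counted from the reactant at its lowest located minimum, by 0.6 kcal/mol, which counts as about the same, both in electronic energy in the gas phase. Then, in that basis set, set against B3LYP-D3(BJ)/def2-SVP, ωB97X-D/def2-SVP//B3LYP-D3(BJ)/def2-SVP raises the barrier, counted from the reactant at its lowest located minimum, by 2.0 kcal/mol, both in electronic energy in the gas phase. In the other basis set, set against B3LYP-D3(BJ)/def2-SVP, PBE0-D3(BJ)/def2-TZVP//B3LYP-D3(BJ)/def2-SVP moves the barrier, counted from the reactant at its lowest located minimum, by 0.2 kcal/mol, which counts as about the same, both in electronic energy in the gas phase. For the remaining single point, set against B3LYP-D3(BJ)/def2-SVP, ωB97M-V/def2-TZVP//B3LYP-D3(BJ)/def2-SVP lowers the barrier, counted from the reactant at its lowest located minimum, by 8.2 kcal/mol, both in electronic energy in the gas phase.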